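Look at the reaction on the board: `n12c(C)c(c(nc1c(cn2)C(=O)N1CCN(CC1)C[C:1]#[CH:5])C)Cc1ccccc1.[N+:2](=[N-:8])=[N:3]C1CCCCC1>>c1ccccc1Cc1c(C)nc2c(C(N3CCN(CC3)C[c:1]3[n:8][n:2][n:3]([cH:5]3)C3CCCCC3)=O)cnn2c1C`. The forecaster thought that the large fused heterocycle and its amide would be too remote from the reacting atoms to matter electronically. It reasoned that the piperazine ring and a methylene group would keep them apart from the alkyne.

The drawing shows a cycloaddition of an azide to a terminal alkyne that gives the 1,4-triazole.

You can read the partners straight off the drawing. The substrate carries the alkyne, with C1 bonded to the methylene group and C5 bearing the terminal hydrogen. The cyclohexyl azide has N3 on the ring, N2 in the centre and N8 at the end of the chain. Which bonds must form? C5-N3 and C1-N8 are the new bonds.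

The forecaster saw the structures, the bonds that change, the method and the questions, and no number. So what would you expect for the barrier? The forecaster judged the alkyne to be an unactivated propargylic amine. It judged the azide to be a plain dipole, and it assumed that neither partner had a strong polarising group. The forecaster reasoned that the barrier should resemble that of a simple parent pair. The main cost should be bending the azide and the alkyne out of linearity, and early orbital interaction should repay it only in part. The forecaster concluded with one value for the barrier.

And the new bonds? The forecaster expected a strongly exothermic step and therefore an early transition state, with both forming bonds long. It reasoned that N8 was open at the end of the azide, so C1-N8 should be the shorter bond. The forecaster thought that N3 would carry the cyclohexyl group but meet the open terminal carbon, so C5-N3 should be only slightly longer.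

Now for the calculation. Both energies and geometries rest on a neural network potential, OrbMol v2. The potential imitates ωB97M-V/def2-TZVPD. A small network trained on similar steps at the potential's target DFT level corrected geometries and energies alike. Barriers count from the complex of both partners, as gas-phase electronic energy.

How high is the climb? The calculation returns a 25.6 kcal/mol barrier. The blind forecast of 23.0 kcal/mol for the barrier lies 2.6 kcal/mol under the calculated value. Only one starting arrangement and conformer of the partners was followed.

For the whole step you get a -67.0 kcal/mol reaction energy from start to end of the path. The triazole of the product has C5-N3 at 1.35 Å at the path's product end and a C1-N8 distance of 1.36 Å in the path's last minimum.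

Let us look inside the saddle point. Charges and Wiberg bond orders were taken from GFN2-xTB. Take the alkyne bond and the two nitrogen-nitrogen bonds of the azide: the computation finds C5-C1 with a bond order of 2.57 at the saddle point, N3-N2 with a bond order of 1.46 and N2-N8 with a bond order of 2.07. The new bonds appear as C5-N3 with a bond order of 0.27 and C1-N8 with a bond order of 0.28.

What about charge? The substrate has given up electron density at the transition state, and the cyclohexyl azide has taken up electron density at the transition state.

And the lengths of the new bonds at the transition state? The optimised structure shows a C5-N3 length of 2.12 Å in the transition structure. The guess of 2.20 Å for C5-N3 is 0.08 Å longer than the calculated value. On the other new bond, you find C1-N8 of length 2.15 Å at the saddle. The forecast of 2.10 Å for C1-N8 is 0.05 Å shorter than the calculated value.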